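Which bonds have to be made and broken, label by label, in `FC(F)(F)[C:4]([CH:6]=[CH2:1])=[O:8].C1C[CH:3]=[CH:7]O1>>FC(F)(F)[C:4]1=[CH:6][CH2:1][C@@H:3]2CCO[C@@H:7]2[O:8]1`? Two bonds form, C1-C3 and O8-C7, and nothing is severed outright, while four further bonds change their order. Let us take the molecules in turn. What is the partner on the left? It is a ketone: the carbonyl carbon C4 holds the oxygen O8 by a double bond, carries a trifluoromethyl group and is joined to a vinyl group made of C6 and C1. Read along the chain and you have O8, C4, C6 and C1, two double bonds linked by the single bond C6-C4. And the other partner? It is a dihydrofuran, a five-membered ring of one oxygen, two methylene carbons and the two alkene carbons C3 and C7, with C3-C7 as its double bond.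

The step drawn here, read from left to right, is a hetero-Diels-Alder reaction of a heterodiene with an alkene.

Now walk through the change with me. At one end of the chain, the terminal carbon C1 meets C3, and C1-C3 forms. At the other end, the oxygen O8 meets C7, and O8-C7 forms. Then C6-C4 rises to a double bond, C1-C6 drops to a single bond, C4-O8 drops to a single bond, and C3-C7 drops to a single bond.

Which groups sit at the reacting atoms? You will find the trifluoromethyl group on C4. C6 carries one hydrogen and C1 carries two. O8 carries nothing beyond its bond to C4. On the alkene, C3 has one hydrogen and a ring methylene group as its neighbour, and C7 has one hydrogen and the ring oxygen as its neighbour.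

What do you get at the end? The product has a new six-membered ring of O8, C4, C6, C1, C3 and C7, fused to the five-membered ring along C3-C7. C7 now holds two oxygens, the ring oxygen and O8, and the trifluoromethyl group stays on C4. C3 and C7 are drawn as stereocentres.

And what shape do the reacting atoms take at the saddle point? They form a ring of six atoms, and the shape is exo.

At B3LYP-D3(BJ)/def2-SVP in the gas phase: electronic energies, counted from the complex of the two partners; a bond's progress is the share made of its change in Wiberg bond order between the path's two ends. This step's barrier is 14.4 kcal/mol and its reaction energy -27.4 kcal/mol. The saddle point in numbers: C1-C3 2.08 Å (bond order 0.44) and O8-C7 2.41 Å (bond order 0.15). 30%: so far, on the mean, the two forming bonds have come at the saddle point; over 165 steps of the class, computed alike, the median is 35%, and the middle eight tenths run from 28% to 42%: this step lies inside that span. These steps split at their median reaction energy, -29.0 kcal/mol: the more downhill half has its saddle points at a median of 30%, the other half at 39%: in this class the bonds have come less far at the saddle points of the more downhill steps; this step is of the less downhill half. Three classes computed alike, in the order of their median reaction energies, each with that median and with the median of how far the bonds have come at its saddle points: a 1,3-dipolar cycloaddition of a nitrile sulfide to an alkene, 410 steps: -33.6 kcal/mol, 27%; this step's class, 165 steps: -29.0 kcal/mol, 35%; a loss of carbon monoxide from a pyrrole-2,3-dione to an imidoylketene, 49 steps: +39.7 kcal/mol, 75%. In 63 of every 100 steps of this step's class the bond that stands in C1-C3's place is further along at the saddle point than the one in O8-C7's, in 0 the other way round; in 37 the two are level or no call can be made; in this step C1-C3 is the further along. At the more reliable ωB97M-V/def2-TZVP the median reaction energy for the 1,3-dipolar cycloaddition of a nitrile sulfide to an alkene would be about -44 kcal/mol in place of -33.6 kcal/mol. At ωB97M-V/def2-TZVP the median reaction energy for the loss of carbon monoxide from a pyrrole-2,3-dione to an imidoylketene would be about +31 kcal/mol in place of +39.7 kcal/mol.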